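In `C[n:6]1[n:7][n:8][c:5](-c2ccc(OC(F)(F)F)o2)[n:3]1>>C[N-:6][N+:3]#[C:5]c1ccc(OC(F)(F)F)o1.[N:7]#[N:8]`, the reacting ring carries two groups: a methyl group on N6 and a furan ring on C5. The furan is attached to C5 through a carbon next to its oxygen, and the other carbon next to that oxygen bears a trifluoromethoxy group. The starting molecule is a neutral tetrazole, a ring of five atoms of which four are nitrogen and one is carbon. Going round this ring, the atoms run N6, N7, N8, C5, N3, and N3 is bonded back to N6. N3 stands between the two substituted atoms and carries no group of its own. N7 and N8 carry none either and are bonded to each other. Two ring bonds break in the reaction: C5-N8 breaks on one side of that pair and N6-N7 breaks on the other. N7 and N8 leave the ring as a molecule of dinitrogen, joined by a triple bond. What remains is an open chain in which C5 and N3 are joined by a triple bond, N3 bears a formal positive charge and N6 bears a formal negative charge.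

48 reactions that we have computed ourselves make up a card (a summary in numbers, counted over reactions of one class) of this reaction's class: each is, as drawn, a loss of dinitrogen from a 2-substituted tetrazole to a nitrile imine; they all start from a 2-methyltetrazole whose position 5 bears a furan-2-yl ring with a group at its own position 5. Measured from the minimum at the reactant end of the path, every barrier here is an electronic energy at ωB97M-V/def2-TZVP//B3LYP-D3(BJ)/def2-SVP in the gas phase. With 51.4 kcal/mol as their median, eight of ten of the card's barriers fall between 50.6 kcal/mol and 52.1 kcal/mol. With each member left out in turn, the median of the others misses its barrier by 0.5 kcal/mol on the mean and comes within two kcal/mol for 100% of them. Made without this reaction, the estimate is 51.4 kcal/mol. The calculation on this reaction itself puts the barrier at 51.6 kcal/mol. This reaction's barrier falls inside the span of eight of ten of the card's barriers. By 0.2 kcal/mol the estimate is too low: a miss smaller than the card's mean error, 0.5 kcal/mol. At the saddle point, C5-N8: between 1.80 Å and 1.81 Å in eight of ten of the card's reactions, 1.81 Å by the card's estimate, 1.80 Å in the calculation; N6-N7: between 2.07 Å and 2.13 Å in eight of ten of the card's reactions, 2.10 Å by the card's estimate, 2.10 Å in the calculation.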